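What does this step do, and how high is its barrier?

Start with the groups on the reacting atoms in the drawing: `CC(C)/[CH:6]=[S+:5]/[O-:2].C/[CH:8]=[CH:3]\c1ccco1>>CC(C)[C@H:6]1[S:5][O:2][C@@H:8](C)[C@H:3]1c1ccco1`. In the left-hand molecule, C6 carries one hydrogen and an isopropyl group, and a double bond joins it to S5. S5 bears the formal positive charge and is bonded to O2, which bears the formal negative charge. In the right-hand molecule, a double bond joins C3 and C8. C8 carries a methyl group and one hydrogen. C3 carries one hydrogen and a furan ring, attached through the ring carbon next to the furan oxygen. The methyl group and the furan ring stand cis across that double bond.

As drawn, from left to right, this step is a 1,3-dipolar cycloaddition of a sulfine (a thiocarbonyl oxide) to an alkene. This sulfine has two forms, and this step starts from the one with the larger group on carbon across from the oxygen; its barrier and reaction energy count from that form alone.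

Two bonds form. C6-C3 joins the carbon of the sulfine to the alkene carbon bearing the furan ring, and O2-C8 joins the oxygen to the alkene carbon bearing the methyl group. C6-S5 drops to a single bond, and C3-C8 drops to a single bond. The product, `CC(C)[C@H:6]1[S:5][O:2][C@@H:8](C)[C@H:3]1c1ccco1`, is a new saturated ring of five atoms in which C6 bears the isopropyl group, C3 the furan ring and C8 the methyl group, while S5 and O2 carry no formal charge.

The two barriers are taken from the separated molecules; one level serves throughout, B3LYP-D3(BJ)/def2-SVP, for geometries and harmonic frequencies too; free energies are for ideal gases at 1 atm each, 298.15 K; in this class two molecules meet at the saddle point. A Gibbs free energy of activation adds to the electronic barrier the changes in zero-point energy, thermal enthalpy and, times minus the temperature, entropy. This step has an electronic barrier of 6.9 kcal/mol; in free energy it stands at 22.2 kcal/mol: a correction of +15.3 kcal/mol. +14.6 kcal/mol is the entropy term by itself: where two molecules moved and turned freely, one unit does so at the saddle point, and the rest has become vibration. Among 491 steps of this class the correction runs from +14.0 kcal/mol to +15.8 kcal/mol in four cases of five, with +14.9 kcal/mol as its median; the step told here lies inside that range. With only the electronic barrier of a further step in hand: add 14.9 kcal/mol, keep 0.9 kcal/mol as margin; at least four of five counted steps lay inside. Here: 21.8 kcal/mol by the sum, 22.2 kcal/mol by the calculation: 0.4 kcal/mol apart, inside the margin. A basis as small as def2-SVP describes oxidised sulfur poorly. With the geometries unchanged, a better level, ωB97M-V/def2-TZVP, gives this step an electronic barrier of 18.2 kcal/mol.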